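In `COC[NH2+:4][BH3-:7].C1CC1[N:3]=[CH2:9]>>COC[NH:4][BH2:7].C1CC1[NH:3][CH3:9]` two bonds have to be made, H4-N3 and H7-C9, and two have to be broken, H4-N4 and B7-H7. As drawn, from left to right, this step is a transfer of two hydrogens from an amine borane to an imine. In the amine borane, N4 is bonded to B7. N4 carries a formal plus charge, a methoxymethyl group and two hydrogens, one of them H4. B7 carries a formal minus charge and three hydrogens, one of them H7. The imine has a double bond between N3 and C9. C9 is a methylene end with two hydrogens, and N3 carries a cyclopropyl group, a three-membered carbon ring. H4 passes from N4 to N3, and H7 passes from B7 to C9. C9-N3 drops to a single bond. N3 then carries the former H4, the cyclopropyl group and a methyl group built on C9. On the other side, N4 is left with one hydrogen and B7 with two, and the drawn product has no formal charge on either atom. The zero of every barrier is the separated molecules; no structure was relaxed in a solvent model: each such model acts on the gas-phase geometries as they are; barriers are told in electronic energy, at B3LYP-D3(BJ)/def2-SVP. This step has a barrier of 7.5 kcal/mol in the gas phase and one of 11.7 kcal/mol in a conductor-like polarizable continuum model of toluene, a shift of +4.2 kcal/mol with the change of medium. With 117 steps of this class counted, the median shift of the barrier is +5.2 kcal/mol; eight of ten lie between +3.7 kcal/mol and +6.1 kcal/mol; this step is one of the counted; it lies within that span. For a further step that belongs to this class, the barrier in the conductor-like model of toluene is estimated as the one in the gas phase plus 5.2 kcal/mol; the margin that goes with the estimate is 1.5 kcal/mol, the farthest that the span runs from its median; the margin tells how well the one medium's barrier can stand in for the other's, nothing on the continuum model's accuracy. Worked through for this step, 7.5 kcal/mol plus 5.2 kcal/mol equals 12.7 kcal/mol, and the calculation in the conductor-like model of toluene has 11.7 kcal/mol, and that leaves 1.0 kcal/mol, inside the margin; without the 5.2 kcal/mol of the rule the gap is 4.2 kcal/mol. This step's gas-phase barrier is better taken from ωB97M-V/def2-TZVP, which on the same geometries gives 15.8 kcal/mol.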